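`C[c:6]1[n:1][o:9][c:5](N)[cH:8]1`

I start with the bonds. C5-H8 forms. C8-H8 breaks. O9-C5 breaks, and with it the five-membered ring opens. The hydrogen H8 moves from C8 to the neighbouring carbon C5, the carbon that carries the amino group.

I write the methyl member out in full: `C[c:6]1[n:1][o:9][c:5](N)[cH:8]1>>C[C:6]([N:1]=[O:9])=[C:8]=[CH:5]N`. Then the hydrogen member: `N[c:5]1[o:9][n:1][cH:6][cH:8]1>>N[CH:5]=[C:8]=[CH:6][N:1]=[O:9]`. I compare the two line by line. One group is changed, the group on C6. In `Cc1cc(N)on1` it is a methyl group, in `Nc1ccno1` it is a hydrogen atom. Everything else is the same as drawn.

Where does C6 sit? It makes and breaks no bond as drawn. It is bonded to C8, the carbon that gives up H8. It is also bonded to N1, and N1 is bonded to O9. I place the change next to a reacting atom, on both sides of the ring.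

My questions are these. How high is the barrier, and what does the methyl group do to it? How far has each of the three bonds come at the top? Where does the step end?

I need an energy now, and I fix the convention: energies are given in electronic energy at ωB97M-V/def2-TZVP//B3LYP-D3(BJ)/def2-SVP in the gas phase, unless something else is named, and a barrier is counted from the minimum at the reactant end of the path. At this level, the barrier for the hydrogen member, 82.7 kcal/mol, and that for the methyl member, 82.8 kcal/mol, are about the same. From one member to the other, the barrier of the methyl member and that of the hydrogen member lie 0.1 kcal/mol apart, which counts as about the same.

Now the transition states. Before I read any bond, I note that the charges are IAO charges and the bond orders are of Wiberg's kind, in the IAO basis, at B3LYP-D3(BJ)/def2-SVP.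

C8 is the neighbour of C6. I ask about C8-H8 at the start. The calculation gives that the share of its change in bond order that C8-H8 has made at the transition state of the hydrogen member, 79%, and that at the transition state of the methyl member, 80%, are about the same. Next comes the bond that takes the hydrogen up, and here the share of its change in bond order that C5-H8 has made at the transition state of the hydrogen member, 74%, and that at the transition state of the methyl member, 76%, are about the same. Then the ring bond to oxygen, for which the share of its change in bond order that C5-O9 has made at the transition state of the hydrogen member, 25%, and the share of its change in bond order that O9-C5 has made at the transition state of the methyl member, 25%, are about the same.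

How do the bonds stand against each other inside each member? For the methyl member, at the transition state of the methyl member, C8-H8 and C5-H8 are about equally far along, and C8-H8 is further along than O9-C5 at the transition state of the methyl member. For the hydrogen member, at the transition state of the hydrogen member, C8-H8 and C5-H8 are about equally far along, and C8-H8 is further along than C5-O9 at the transition state of the hydrogen member.

Where on the path does each saddle point lie? At this level the transition state of the methyl member is late, while the transition state of the hydrogen member is central.

I go on to the charges on the reacting atoms. For the moving hydrogen, the charge on H8 at the transition state of the hydrogen member, 0.24 e, and that at the transition state of the methyl member, 0.23 e, are about the same. For the carbon it leaves, the charge on C8 at the transition state of the hydrogen member, -0.26 e, and that at the transition state of the methyl member, -0.26 e, are about the same. For the carbon it reaches, the charge on C5 at the transition state of the hydrogen member, 0.16 e, and that at the transition state of the methyl member, 0.16 e, are about the same. For the departing oxygen, the charge on O9 at the transition state of the hydrogen member, -0.21 e, and that at the transition state of the methyl member, -0.22 e, are about the same.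

One question is still open, the end of the step. The products are `CC(=C=CN)N=O` and `NC=C=CN=O`, both open chains. At this level of theory, the reaction energy in electronic energy between the minima at the two ends of the path at ωB97M-V/def2-TZVP//B3LYP-D3(BJ)/def2-SVP in the gas phase for the hydrogen member, 67.0 kcal/mol, is lower than that for the methyl member, 68.4 kcal/mol.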